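The bonds to be made and broken in `O=[C:7]([CH:2]=[N+:5]=[N-:6])[CH2:9]Cc1c(F)c(F)c(F)c(F)c1F>>[N:6]#[N:5].O=[C:7]=[CH:2][CH2:9]Cc1c(F)c(F)c(F)c(F)c1F` are these: C9-C2 forms, C9-C7 breaks and C2-N5 breaks. The step drawn here, read from left to right, is a Wolff rearrangement. The reactant, `[N-:6]=[N+:5]=[CH:2][C:7](=O)[CH2:9]Cc1c(F)c(F)c(F)c(F)c1F`, is a diazo ketone. Its carbonyl carbon C7 bears the oxygen and two carbon neighbours, C2 and C9. C2 is a methine carbon with one hydrogen, doubly bonded as drawn to N5, and N5 is doubly bonded to the terminal nitrogen N6; N5 carries the formal positive charge and N6 the formal negative charge. C9 is a methylene carbon. Its other neighbour is a second methylene group, and that group is attached to a ring of six carbons in which the five remaining ring positions each bear a fluorine. The product side holds two molecules. One is dinitrogen, `[N:6]#[N:5]`, a neutral molecule made of N5 and N6, in which N5-N6 rises to a triple bond and neither atom carries a formal charge. The other is a ketene, `O=[C:7]=[CH:2][CH2:9]Cc1c(F)c(F)c(F)c(F)c1F`. In it C7 has two neighbours, the oxygen and C2, and C7-C2 rises to a double bond. The neighbours of C2 on this side are C7, C9 and one hydrogen. A reaction energy is the difference between the separate, relaxed molecules of the two sides; only the level of the energy changes: the geometries are those of B3LYP-D3(BJ)/def2-SVP; all energies are electronic energies in the gas phase. At B3LYP/def2-SVP this step's reaction energy is -25.7 kcal/mol; at B3LYP-D3(BJ)/def2-SVP it is -22.4 kcal/mol: the reaction energy shifts by +3.3 kcal/mol. Among the 110 steps counted for this class, the shift has a median of +3.0 kcal/mol, eight of ten from +2.1 kcal/mol to +3.8 kcal/mol; this step, one of those counted, lies inside that span. Given a further step of the class, the reaction energy at B3LYP-D3(BJ)/def2-SVP is estimated as the one at B3LYP/def2-SVP plus 3.0 kcal/mol, usually to within 0.9 kcal/mol, as far as that span reaches from the median; that margin is on the change of level alone. This step by the rule: -25.7 kcal/mol plus 3.0 kcal/mol comes to -22.7 kcal/mol, where B3LYP-D3(BJ)/def2-SVP gives -22.4 kcal/mol, a gap of 0.3 kcal/mol, inside the margin.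

How often such an estimate holds was counted on some computed cases of the class; for further cases it may hold less often.

B3LYP-D3(BJ)/def2-SVP puts this step's reaction energy too high: on the same geometries ωB97M-V/def2-TZVP gives -33.5 kcal/mol.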